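Here is the step as drawn: `CC(=O)[CH:9]=[N+:5]=[N-:4].FC(F)(F)[N:6]=[CH2:2]>>CC(=O)[C@H:9]1[N:5]=[N:4][N:6](C(F)(F)F)[CH2:2]1`.

Two bonds have to be made, C9-C2 and N4-N6. No drawn bond has to break. C9-N5 drops to a single bond, and C2-N6 drops to a single bond. C9 carries the carbonyl group and keeps its hydrogen. N6 carries the trifluoromethyl group. I walk round the product and count C9, N5, N4, N6 and C2, so the drawn ring has five atoms.

The step drawn here, read from left to right, is a 1,3-dipolar cycloaddition of a diazo compound to an imine.

Now I pin down the geometry. The saddle point and the minima on both sides are optimised at B3LYP-D3(BJ)/def2-SVP in the gas phase. At the saddle point the reacting atoms form a ring of five atoms. That structure is s-trans: the oxygen of the carbonyl group on C9 lies on the side of its bond to C9 away from the double bond C9-N5. Every other level I use is a single point on these geometries.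

I have three questions. How high is the barrier? What does each other level give? How far does each result stand from the geometry's own level?

The level is B3LYP-D3(BJ)/def2-SVP in the gas phase and the energies are given in electronic energy, unless something else is named; a barrier is counted from the separated molecules. I write down a barrier in electronic energy above the separated molecules at B3LYP-D3(BJ)/def2-SVP in the gas phase that comes to 12.3 kcal/mol. I take the first single point and find a barrier in electronic energy above the separated molecules at B3LYP/6-31G(d)//B3LYP-D3(BJ)/def2-SVP in the gas phase that comes to 17.2 kcal/mol. The second single point brings a barrier in electronic energy above the separated molecules at M06-2X/6-311+G(d,p)//B3LYP-D3(BJ)/def2-SVP in the gas phase that comes to 12.6 kcal/mol. The third one brings a barrier in electronic energy above the separated molecules at ωB97X-D/6-311+G(d,p)//B3LYP-D3(BJ)/def2-SVP in the gas phase that comes to 13.6 kcal/mol. I finish this list with a barrier in electronic energy above the separated molecules at ωB97X-D/def2-SVP//B3LYP-D3(BJ)/def2-SVP in the gas phase that comes to 13.3 kcal/mol.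

Now the product side. What energy separates the ring from the two starting molecules? I begin with a reaction energy in electronic energy between the separate, relaxed molecules of the two sides at B3LYP-D3(BJ)/def2-SVP in the gas phase that comes to -20.1 kcal/mol. The first single point brings a reaction energy in electronic energy between the separate, relaxed molecules of the two sides at B3LYP/6-31G(d)//B3LYP-D3(BJ)/def2-SVP in the gas phase that comes to -15.3 kcal/mol. The second one brings a reaction energy in electronic energy between the separate, relaxed molecules of the two sides at M06-2X/6-311+G(d,p)//B3LYP-D3(BJ)/def2-SVP in the gas phase that comes to -20.8 kcal/mol. The third one brings a reaction energy in electronic energy between the separate, relaxed molecules of the two sides at ωB97X-D/6-311+G(d,p)//B3LYP-D3(BJ)/def2-SVP in the gas phase that comes to -22.4 kcal/mol. I close this list with a reaction energy in electronic energy between the separate, relaxed molecules of the two sides at ωB97X-D/def2-SVP//B3LYP-D3(BJ)/def2-SVP in the gas phase that comes to -27.4 kcal/mol.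

Back to the barrier, and I keep the same order of levels for the shifts. For the first single point, in electronic energy in the gas phase, the change from B3LYP-D3(BJ)/def2-SVP to B3LYP/6-31G(d)//B3LYP-D3(BJ)/def2-SVP raises the barrier, counted from the separated molecules, by 4.9 kcal/mol. For the second, in electronic energy in the gas phase, the change from B3LYP-D3(BJ)/def2-SVP to M06-2X/6-311+G(d,p)//B3LYP-D3(BJ)/def2-SVP moves the barrier, counted from the separated molecules, by 0.2 kcal/mol, which counts as about the same. For the third, in electronic energy in the gas phase, the change from B3LYP-D3(BJ)/def2-SVP to ωB97X-D/6-311+G(d,p)//B3LYP-D3(BJ)/def2-SVP raises the barrier, counted from the separated molecules, by 1.3 kcal/mol. For the fourth, in electronic energy in the gas phase, the change from B3LYP-D3(BJ)/def2-SVP to ωB97X-D/def2-SVP//B3LYP-D3(BJ)/def2-SVP moves the barrier, counted from the separated molecules, by 1.0 kcal/mol, which counts as about the same.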